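`CO[C:4]1=[CH:2][CH:5]=[CH:3][CH2:1][S:6](=O)(=O)[CH2:9]1>>CO[C:4](/[CH:2]=[CH:5]\[CH:3]=[CH2:1])=[CH2:9].O=[S:6]=O`

`N#C[C:4]1=[CH:2][CH:5]=[CH:3][CH2:1][S:6](=O)(=O)[CH2:9]1>>N#C[C:4](/[CH:2]=[CH:5]\[CH:3]=[CH2:1])=[CH2:9].O=[S:6]=O`

The two reactions drawn here belong to one class: read from left to right, each is a cheletropic loss of sulfur dioxide from a 2,7-dihydrothiepine 1,1-dioxide to a hexa-1,3,5-triene whose middle double bond is cis along the chain.

Both reactions share one skeleton and the same bond changes. Each reactant is a seven-membered ring of six carbon atoms and one sulfur atom. The sulfur S6 carries two oxygen atoms and stands between the methylene carbons C1 and C9. The other ring carbons form a chain: C4 is double-bonded to C2, C2 is singly bonded to C5, and C5 is double-bonded to C3. C3 is bonded to C1 and C4 to C9, which closes the ring. In both reactions C1-S6 and C9-S6 break, and no bond forms between atoms that were apart. Along the carbon chain the drawn bonds shift: C1-C3, C5-C2 and C4-C9 each rise to a double bond, while C3-C5 and C2-C4 each drop to a single bond. The one changed group stands on C4: a methoxy group, bound through oxygen, in the methoxy member, and a cyano group, bound through carbon, in the cyano member. C4 loses no neighbour and gains none, and it stands next to C9, which loses S6; C1 lies at the other end of the chain. The products are sulfur dioxide and an open hexatriene with methylene ends at C1 and C9 and the changed group on C4.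

Electronic energy and the gas phase apply to every barrier here; two barriers that lie 1.0 kcal/mol or less apart count as too close to call; the two barriers have the same kind of zero: the reactant at its lowest located minimum; the geometries come from B3LYP-D3(BJ)/def2-SVP for both levels.

The methoxy member comes to a barrier of 17.0 kcal/mol at B3LYP/def2-SVP, the cyano member to one of 19.2 kcal/mol: the methoxy member has the lower barrier, by 2.2 kcal/mol.

At B3LYP-D3(BJ)/def2-SVP the barrier is 17.4 kcal/mol for the methoxy member and 21.0 kcal/mol for the cyano member: the methoxy member has the lower barrier, by 3.6 kcal/mol.

The methoxy member's barrier moves by +0.4 kcal/mol from B3LYP/def2-SVP to B3LYP-D3(BJ)/def2-SVP, the cyano member's by +1.8 kcal/mol; the cyano member's barrier less the methoxy member's makes a gap of +2.2 kcal/mol before the change and of +3.6 kcal/mol after, a move of 1.4 kcal/mol.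

Across 128 counted pairs of 92 reactions in this class, a gap moves by 0.2 kcal/mol in the median where a barrier moves by 1.6 kcal/mol (sizes alone), and by 0.7 kcal/mol or less in eight pairs of ten; of the 60 pairs whose gap is called at B3LYP/def2-SVP, the order at B3LYP-D3(BJ)/def2-SVP is the same in 59, the reverse in none and too close to call in 1; this pair is one of those counted.

If a further pair of this class is in question, the estimate of the gap at B3LYP-D3(BJ)/def2-SVP is the gap at B3LYP/def2-SVP, to within 0.7 kcal/mol in eight cases of ten; against a gap's 0.2 kcal/mol, a barrier's own median move is 1.6 kcal/mol: twice as much or more; what is counted is what the change of level does to a pair's gap, not the error of either level.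

For this pair the gap's move is 1.4 kcal/mol: beyond the 0.7 kcal/mol that covers eight cases of ten; the methoxy member has the lower barrier at B3LYP/def2-SVP and at B3LYP-D3(BJ)/def2-SVP alike: the order holds.

How often such an estimate holds was counted on some computed cases of the class; for further cases it may hold less often.

B3LYP-D3(BJ)/def2-SVP puts the barriers too low: on the same geometries ωB97M-V/def2-TZVP gives 34.6 kcal/mol for the methoxy member and 36.9 kcal/mol for the cyano member.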